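What is "the barrier" of this step, when one saddle point can be quoted as several numbers?

Take the step as drawn, `O=c1o[cH:3][cH:7][cH:8][cH:9]1.CC/[CH:2]=[CH:5]/[N+](=O)[O-]>>CC[C@H:2]1[C@H:3]2OC(=O)[C@H:9]([CH:8]=[CH:7]2)[C@@H:5]1[N+](=O)[O-]`, and the bonds to be made are C9-C5 and C3-C2. On the pyrone, C9 stands next to the carbonyl carbon and C3 next to the ring oxygen. On the other partner, C5 carries the nitro group and C2 the ethyl group. C5-C2 drops to a single bond. C8-C7 rises to a double bond, while C9-C8 and C7-C3 each drop to a single bond. The step drawn here, read from left to right, is a Diels-Alder reaction of a 2-pyrone with an alkene.

Now the questions, ahead of any number. How high is the pass on the way to the product? What happens to that height when the kind of energy changes, and when the method or the surrounding medium changes? Throughout this answer, read every energy as electronic energy at ωB97M-V/def2-TZVP on geometries from B3LYP-D3(BJ)/def2-SVP in the gas phase unless the sentence names something else, and every barrier as measured from the separated molecules. On that convention the calculation finds an 18.6 kcal/mol barrier above the separated molecules, in electronic energy at ωB97M-V/def2-TZVP//B3LYP-D3(BJ)/def2-SVP in the gas phase.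

Keep the same saddle point and change only the kind of energy. The first rung of the ladder is a 20.1 kcal/mol barrier above the separated molecules, in electronic energy with zero-point energy at ωB97M-V/def2-TZVP//B3LYP-D3(BJ)/def2-SVP in the gas phase. Next on the ladder stands a 19.4 kcal/mol barrier above the separated molecules, in enthalpy at ωB97M-V/def2-TZVP//B3LYP-D3(BJ)/def2-SVP in the gas phase. The free energy of activation is the difference in Gibbs free energy between the transition state and the separated reactants, each in its standard state. For this saddle point the calculation has a 34.0 kcal/mol barrier above the separated molecules, in free energy (harmonic, 1 atm) at ωB97M-V/def2-TZVP//B3LYP-D3(BJ)/def2-SVP in the gas phase. A separate treatment of the low modes brings a 34.4 kcal/mol barrier above the separated molecules, in free energy (low modes after Grimme, 1 atm) at ωB97M-V/def2-TZVP//B3LYP-D3(BJ)/def2-SVP in the gas phase. The standard state is the final thing to change on this ladder. With harmonic modes, that change brings a 32.1 kcal/mol barrier above the separated molecules, in free energy (harmonic, 1 M) at ωB97M-V/def2-TZVP//B3LYP-D3(BJ)/def2-SVP in the gas phase. With the low modes treated as before, the calculation arrives at a 32.5 kcal/mol barrier above the separated molecules, in free energy (low modes after Grimme, 1 M) at ωB97M-V/def2-TZVP//B3LYP-D3(BJ)/def2-SVP in the gas phase.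

Now hold the geometries still and change only the method. With the saddle point and the minima on both sides kept as optimised at B3LYP-D3(BJ)/def2-SVP, the barrier in electronic energy above the separated molecules in the gas phase comes to 14.1 kcal/mol at B3LYP-D3(BJ)/def2-SVP, 13.7 kcal/mol at B3LYP-D3(BJ)/6-31G(d), 14.2 kcal/mol at M06-2X/6-31G(d), 19.2 kcal/mol at ωB97X-D/6-311+G(d,p) and 18.6 kcal/mol at ωB97M-V/def2-TZVP. Taking the alternatives one at a time, set against B3LYP-D3(BJ)/def2-SVP, B3LYP-D3(BJ)/6-31G(d)//B3LYP-D3(BJ)/def2-SVP moves the barrier, counted from the separated molecules, by 0.4 kcal/mol, which counts as about the same, both in electronic energy in the gas phase. Next, set against B3LYP-D3(BJ)/def2-SVP, M06-2X/6-31G(d)//B3LYP-D3(BJ)/def2-SVP moves the barrier, counted from the separated molecules, by 0.1 kcal/mol, which counts as about the same, both in electronic energy in the gas phase. Then, set against B3LYP-D3(BJ)/def2-SVP, ωB97X-D/6-311+G(d,p)//B3LYP-D3(BJ)/def2-SVP raises the barrier, counted from the separated molecules, by 5.1 kcal/mol, both in electronic energy in the gas phase.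

The surrounding medium comes at the end of the list. One continuum treatment comes in here: going from the gas phase to a conductor-like polarizable continuum model of toluene at B3LYP-D3(BJ)/def2-SVP, in electronic energy, moves the barrier, counted from the separated molecules, by 0.7 kcal/mol, which counts as about the same. Beside it, going from the gas phase to the SMD (solvation model based on density) continuum model of toluene at B3LYP-D3(BJ)/def2-SVP, in electronic energy, raises the barrier, counted from the separated molecules, by 1.3 kcal/mol. In the other solvent, going from the gas phase to a conductor-like polarizable continuum model of acetonitrile at B3LYP-D3(BJ)/def2-SVP, in electronic energy, raises the barrier, counted from the separated molecules, by 1.5 kcal/mol.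

Where does the step lead? The step has a reaction energy of -15.2 kcal/mol between the minima at the two ends of the path, in electronic energy at B3LYP-D3(BJ)/def2-SVP in the gas phase. The step also has a reaction energy of -22.5 kcal/mol between the minima at the two ends of the path, in electronic energy at ωB97M-V/def2-TZVP//B3LYP-D3(BJ)/def2-SVP in the gas phase.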